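In `COC/[CH:9]=[S+:1]/[O-:3].COC(=O)[C:6]#[C:7]C(F)(F)F>>COC[C@@H:9]1[S:1][O:3][C:6](C(=O)OC)=[C:7]1C(F)(F)F`, two bonds have to be made, C9-C7 and O3-C6, and none has to be broken outright; C9-S1 drops to a single bond and C7-C6 drops to a double bond. The step drawn here, read from left to right, is a 1,3-dipolar cycloaddition of a sulfine (a thiocarbonyl oxide) to an alkyne. The sulfine `COC/[CH:9]=[S+:1]/[O-:3]` is an open chain whose reacting part is a row of three atoms: C9, S1 and O3. C9 carries one hydrogen and a methoxymethyl group and is doubly bonded to S1. S1 carries the formal positive charge and the terminal oxygen O3 the formal negative charge. The alkyne `COC(=O)[C:6]#[C:7]C(F)(F)F` brings the triple bond C6-C7 as the two-atom partner. C6 carries a methyl ester group, attached through the carbonyl carbon of the ester, and C7 carries a trifluoromethyl group; neither alkyne carbon bears a hydrogen. The two ends of the three-atom row, C9 and O3, are the atoms that take up new bonds, and S1 takes none. The pairing as drawn puts C9 on the carbon with the trifluoromethyl group and O3 on the carbon with the ester group. The product `COC[C@@H:9]1[S:1][O:3][C:6](C(=O)OC)=[C:7]1C(F)(F)F` is a neutral five-membered ring of S1, O3, C6, C7 and C9, with the formal charges gone. C9 is now a saturated stereocentre, drawn with one configuration, and it bears its hydrogen and methoxymethyl group; the ester and trifluoromethyl groups stand on the one double bond of the ring. Counted from the separated molecules: electronic energies, gas phase, geometries from B3LYP-D3(BJ)/def2-SVP throughout. This step's barrier reads 11.4 kcal/mol at B3LYP/def2-SVP and 2.1 kcal/mol at B3LYP-D3(BJ)/def2-SVP, a move by -9.3 kcal/mol. Its class, 511 steps computed alike, has a median of -8.9 kcal/mol for that change, with eight of ten from -10.6 kcal/mol to -6.8 kcal/mol: this step lies inside that span. For a next step of this class computed alike: add the class's median to the barrier at B3LYP/def2-SVP and allow for 2.1 kcal/mol: so near the sum came to the barrier at B3LYP-D3(BJ)/def2-SVP in eight of ten or more of these steps. For this step the sum is 2.5 kcal/mol and the barrier at B3LYP-D3(BJ)/def2-SVP 2.1 kcal/mol: 0.4 kcal/mol apart, within the allowance. The def2-SVP basis is too small for the bonds of oxidised sulfur. B3LYP-D3(BJ)/def2-SVP puts this step's barrier too low: on the same geometries ωB97M-V/def2-TZVP gives 13.8 kcal/mol.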